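Study notes on one decarbonylation-type step, for later. The forecaster saw the structures, the bonds that change, the level and the medium. It saw nothing from the calculation: no energy, no distance, no bond order, no charge.

The step as drawn: `COC(=O)[C:5]1=[C:2](c2ccccc2)[CH2:1][C:4](=[O:9])[CH2:3]1>>COC(=O)[C:5]([C:2](c1ccccc1)=[CH2:1])=[CH2:3].[C-:4]#[O+:9]`.

The step drawn here, read from left to right, is a cheletropic loss of carbon monoxide from a cyclic ketone to a diene.

Note to self: keep the labels straight before anything else. The reactant `COC(=O)[C:5]1=[C:2](c2ccccc2)[CH2:1][C:4](=[O:9])[CH2:3]1` has a five-membered ring made of C1, C2, C5, C3 and C4. C4 is the carbonyl carbon and carries O9. Its ring neighbours C1 and C3 are both methylene carbons. C2 carries the phenyl group and C5 carries the methyl ester, and these two carbons share the ring's double bond, across the ring from C4. C1 is attached to C2, and C3 is attached to C5.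

Two bonds break, C1-C4 and C3-C4. C4 leaves with O9 as carbon monoxide, `[C-]#[O+]`. What stays behind is the open chain `[CH2:3]=[C:5]([C:2](=[CH2:1])c1ccccc1)C(=O)OC`. In that chain C1-C2 rises to a double bond, C5-C3 rises to a double bond, and C2-C5 drops to a single bond; in the carbon monoxide, C4-O9 rises to a triple bond.

Now the forecaster's line of thought, from those structures alone. The forecaster pictured both bonds to C4 going in one motion. The phenyl group and the ester group should extend the conjugation of the emerging diene, and that should ease the climb. The forecaster argued that the main cost lay in breaking two single bonds to a carbonyl carbon. It reasoned that carbon monoxide would give back little until it was nearly free. The forecaster concluded that this cost would outweigh the help from the two groups.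

The two ends of the ring differ, and the forecaster expected the two bonds to differ as well. The forecaster thought the phenyl group a better stabiliser of developing allylic character than the ester group. C1-C4 sits next to the phenyl-bearing carbon and should be the longer bond at the transition state, and C3-C4 should lag. Both bonds should be stretched past their equilibrium length and still unsevered. That should make the transition state central.

Now the calculation, starting with the shape of the path. The path has a single stage. Its transition state has a single imaginary frequency of 478i cm-1. Next, the motion across that saddle point. C1-C4 makes up 44% of the stretching of the two breaking bonds in the imaginary mode, and C3-C4 makes up 56% of the stretching of the two breaking bonds in the imaginary mode.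

Then the geometry of the two breaking bonds. The ring as drawn has a C1-C4 distance of 1.53 Å at the reactant end of the path and a C3-C4 distance of 1.53 Å. The optimised saddle point has a C1-C4 distance of 2.18 Å at the transition state; the forecast of 2.30 Å for C1-C4 came out 0.12 Å too long, which counts as a hit. For the other bond, the same structure has a C3-C4 distance of 2.09 Å. The forecast of 2.10 Å for C3-C4 came out 0.01 Å too long, which counts as a hit.

Charges and bond orders come next. By bond order is meant the Wiberg bond order in the IAO basis, by charge the IAO charge, at B3LYP-D3(BJ)/def2-SVP. The carbonyl carbon has a charge of 0.39 e on C4 at the reactant end of the path beside a charge of 0.22 e on C4 at the transition state. The methylene end on the phenyl side has a charge of -0.30 e on C1 at the reactant end of the path beside a charge of -0.27 e on C1 at the transition state. The methylene end on the ester side has a charge of -0.30 e on C3 at the reactant end of the path beside a charge of -0.24 e on C3 at the transition state.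

For the bonds that break, the computed structure carries a C1-C4 bond order of 0.37 and a C3-C4 bond order of 0.42. Along the carbon chain of the diene-to-be it carries a C1-C2 bond order of 1.43, a C5-C3 bond order of 1.38 and a C2-C5 bond order of 1.32. The departing carbonyl unit has a C4-O9 bond order of 2.27.

How far have the two breaking bonds come? C1-C4 has covered 62% of the way to its product bond order, and C3-C4 has covered 57% of the way to its product bond order. On average the two breaking bonds stand at 60% of their change in bond order. The blind forecast that the transition state would be central holds: the transition state is central.

Last, the energies. Barriers are counted from the minimum at the reactant end of the path; unless something else is named they are given in electronic energy, in the gas phase, at ωB97M-V/def2-TZVP//B3LYP-D3(BJ)/def2-SVP. The step as a whole comes with a 23.8 kcal/mol reaction energy in electronic energy between the minima at the two ends of the path at ωB97M-V/def2-TZVP//B3LYP-D3(BJ)/def2-SVP in the gas phase. The climb to the saddle point comes out as a barrier of 55.2 kcal/mol in electronic energy above the minimum at the reactant end of the path at ωB97M-V/def2-TZVP//B3LYP-D3(BJ)/def2-SVP in the gas phase. The blind forecast of 47.0 kcal/mol for the barrier in electronic energy above the minimum at the reactant end of the path at ωB97M-V/def2-TZVP//B3LYP-D3(BJ)/def2-SVP in the gas phase came out 8.2 kcal/mol too low.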